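The bonds to be made in `[CH:5]#[N+:4][CH2-:6].CN(C)[CH:3]=[CH2:1]>>CN(C)[C@@H:3]1[CH2:6][N:4]=[CH:5][CH2:1]1` are C5-C1 and C6-C3, and C1-C3 drops to a single bond. The step drawn here, read from left to right, is a 1,3-dipolar cycloaddition of a nitrile ylide to an alkene.

What does each molecule bring? The ylide is a chain of three atoms. C5 carries one hydrogen and a triple bond to N4, N4 carries the formal positive charge, and C6 is a methylene end with the formal negative charge.

And the alkene? C1 is its methylene end, while C3 bears one hydrogen and the dimethylamino group.

What is new in the product? It is a neutral five-membered ring of C1, C3, C6, N4 and C5, with a double bond between N4 and C5. C5 now bears C1 beside its hydrogen, and C3, bonded to C6, is a stereocentre.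

On geometries from B3LYP-D3(BJ)/def2-SVP throughout: electronic energies in the gas phase, with barriers from the separated molecules. 6.0 kcal/mol at B3LYP-D3(BJ)/def2-SVP, 8.1 kcal/mol at B3LYP-D3(BJ)/def2-TZVP: this step's barrier moves by +2.1 kcal/mol between the two. Eight of ten of the 105 steps of its class computed alike show a move between +1.4 kcal/mol and +2.2 kcal/mol, with a median of +1.8 kcal/mol: this step lies inside that span. For a next step of this class computed alike, add the class's median to its barrier at B3LYP-D3(BJ)/def2-SVP and allow 0.4 kcal/mol either way for the barrier at B3LYP-D3(BJ)/def2-TZVP: in the class itself that held for eight of ten or more of the steps. This step's own barriers, 6.0 kcal/mol at B3LYP-D3(BJ)/def2-SVP and 8.1 kcal/mol at B3LYP-D3(BJ)/def2-TZVP, differ by 2.1 kcal/mol; the sum with the median, 7.8 kcal/mol, is 0.3 kcal/mol off, within the allowance. This step is one of the 105 steps counted.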